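The forecaster worked from the drawn structures alone, with the bonds that change, the level and the medium, and no number of the calculation was in view. The reaction as drawn is `C[C:8]#[N+:9][CH2-:5].CCC/[CH:6]=[CH:1]/C>>CCC[C@@H:6]1[CH2:5][N:9]=[C:8](C)[C@H:1]1C`. The step drawn here, read from left to right, is a 1,3-dipolar cycloaddition of a nitrile ylide to an alkene. Partner A is `[CH2-:5][N+:9]#[C:8]C`, which bears C5, C8 and N9, and partner B is `C/[CH:1]=[CH:6]/CCC`, which bears C1 and C6. In partner A, C8 carries a methyl group and is bonded to N9, which bears the formal positive charge, and N9 is bonded to C5, the methylene end with the formal negative charge. In partner B, C1 carries a methyl group and C6 a propyl group, with a double bond between them. C8-C1 and C5-C6 form, C1-C6 drops to a single bond, and C8-N9 drops from a triple to a double bond. The product is a five-membered ring that holds one nitrogen and one carbon-nitrogen double bond.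

The forecaster judged partner A to be strongly nucleophilic and thought its best partners were electron-poor alkenes. The two alkyl groups of partner B should make it slightly richer in electrons, and that should raise the barrier. The forecaster reasoned that two small partners and a strongly exergonic step should keep the electronic barrier moderate. It expected the bimolecular loss of translational and rotational freedom to add a further share in free energy. The forecaster concluded that those two contributions should set the free-energy barrier. The forecaster pictured partner A bending at C8 during the approach. C8 should acquire carbene-like character, and the forecaster inferred that C8-C1 would be shorter than C5-C6 at the transition state. The forecaster argued that a barrier low against the driving force would place the transition state early. Both forming bonds should then still be long beside the final single bonds.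

The optimised saddle point has a single imaginary frequency of 340i cm-1, and the path has a single stage. C8-C1 makes up 37% of the stretching of the two forming bonds in the imaginary mode, and C5-C6 makes up 63% of the stretching of the two forming bonds in the imaginary mode. On the side of the methyl-bearing carbon, the optimised structure has C8-C1 at 2.42 Å at the transition state, and the forecast of 2.25 Å for C8-C1 is 0.17 Å shorter than the calculated value. The methylene end shows C5-C6 at 2.50 Å; the forecast of 2.50 Å for C5-C6 is exactly the calculated value and counts as a hit. C8-C1 at the transition state, 2.42 Å, is shorter than C5-C6, 2.50 Å. The finished ring has C8-C1 at 1.53 Å at the product end of the path and C5-C6 at 1.55 Å.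

In what comes next, by bond order is meant the Wiberg bond order in the IAO basis, by charge the IAO charge, at B3LYP-D3(BJ)/def2-SVP. The bond order of C8-C1 at the transition state, 0.23, and that of C5-C6, 0.24, are about the same. Inside the two partners stand a bond order of 1.66 for C1-C6 at the transition state and a bond order of 1.43 for C5-N9. C8-C1 has covered 24% of the way to its product bond order, and C5-C6 has covered 24% of the way to its product bond order. C5-C6 and C8-C1 are about equally far along at the transition state, with a synchronicity of 0.99 at the transition state. The blind forecast that the transition state would be early holds: this is an early transition state.

Between the partners, partner A has given up 0.09 e of charge at the transition state, and partner B has taken up 0.09 e of charge at the transition state. The path has a charge of -0.06 e on C8 at the reactant end of the path and a charge of 0.05 e on C8 at the transition state. For the frontier orbitals of the two molecules, the gap from the HOMO of partner B to the LUMO of partner A at B3LYP-D3(BJ)/def2-SVP, 6.5 eV, is larger than the gap from the HOMO of partner A to the LUMO of partner B at B3LYP-D3(BJ)/def2-SVP, 6.0 eV.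

For the energies, unless the sentence names something else, read every energy as free energy (low modes after Grimme, 1 M) at ωB97M-V/def2-TZVP on geometries from B3LYP-D3(BJ)/def2-SVP in the gas phase and every barrier as measured from the separated molecules. The electronic distortion energy of partner B at B3LYP-D3(BJ)/def2-SVP in the gas phase, 5.7 kcal/mol, is smaller than that of partner A, 11.4 kcal/mol. The 11.4 kcal/mol of electronic energy to distort partner A, the 5.7 kcal/mol of electronic energy to distort partner B and the electronic interaction energy of -11.0 kcal/mol between them add up to the barrier of 6.1 kcal/mol in electronic energy above the separated molecules at B3LYP-D3(BJ)/def2-SVP in the gas phase. The step as a whole comes with a -59.1 kcal/mol reaction energy at ωB97M-V/def2-TZVP//B3LYP-D3(BJ)/def2-SVP in the gas phase, in free energy (low modes after Grimme, 1 M), between the separate, relaxed molecules of the two sides. For the climb itself, one set of structures, the saddle point and the minima on both sides as optimised at B3LYP-D3(BJ)/def2-SVP, gives a barrier in free energy (low modes after Grimme, 1 M) above the separated molecules in the gas phase of 17.7 kcal/mol at B3LYP-D3(BJ)/def2-SVP, 16.6 kcal/mol at B3LYP-D3(BJ)/6-31G(d), 19.6 kcal/mol at M06-2X/6-311+G(d,p), 18.0 kcal/mol at PBE0-D3(BJ)/def2-TZVP and 20.5 kcal/mol at ωB97M-V/def2-TZVP. The blind forecast of 24.0 kcal/mol for the barrier in free energy (low modes after Grimme, 1 M) above the separated molecules at ωB97M-V/def2-TZVP//B3LYP-D3(BJ)/def2-SVP in the gas phase lies 3.5 kcal/mol over the calculated value.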